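Which bonds have to be made and broken in `Fc1ccc([C:10]#[N+:8][N-:6][C:1]2=[C:4]([CH3:7])CCC2)cc1>>Fc1ccc(/[CH:10]=[N:8]/[N:6]=[C:1]2/CCC[C:4]2=[CH2:7])cc1`? H7-C10 forms and H7-C7 breaks, and H7 passes from C7 to C10.

As drawn, from left to right, this step is a [1,6] shift of hydrogen from a methyl group, cis to the dipole on the far carbon of the vinyl group, to the nitrile carbon of an N-vinyl nitrile imine, giving an azine. This shift is one of two rival steps of this nitrile imine, and this calculation does not show it to beat the other, ring closure to a 4H-pyrazole.

What does the reactant hold at these atoms? C10 is triply bonded to N8 and carries a para-fluorophenyl group as its one substituent. N8 bears the formal plus charge and its neighbour N6 the formal minus charge. N6 is joined to C1, and C1 is double-bonded to C4. C1 and C4 are neighbours in a five-membered carbon ring whose other three members are methylene groups. C7 is the methyl group on C4, and H7 is one of its three hydrogens.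

Which other bonds differ between the two drawings? C1-N6 rises to a double bond and C4-C1 drops to a single bond. C7-C4 rises to a double bond. N8-C10 drops from a triple to a double bond.

What stands at the reacting atoms in the product, `[CH2:7]=[C:4]1CCC/[C:1]1=[N:6]/[N:8]=[CH:10]/c1ccc(F)cc1`? Neither N8 nor N6 bears a formal charge. C10 carries the former H7 beside the para-fluorophenyl group. C7 ends with two hydrogens, as a methylene end on the ring.

No structure was relaxed in a solvent model: each such model acts on the gas-phase geometries as they are; one level serves throughout, B3LYP-D3(BJ)/def2-SVP, and the energies are electronic; the zero of every barrier is the reactant at its lowest located minimum. This step's barrier is 24.6 kcal/mol in the gas phase and 24.1 kcal/mol in a conductor-like polarizable continuum model of acetonitrile, and the shift is -0.5 kcal/mol. In the class as counted, 99 steps, the same change of medium shifts the barrier by -0.7 kcal/mol in the median, and by -1.1 kcal/mol to -0.3 kcal/mol in eight of ten; this step is one of the counted; it lies within that span. Should a further step of the class come up, to get the barrier in the conductor-like model of acetonitrile, take 0.7 kcal/mol off the one in the gas phase; the margin on that is 0.4 kcal/mol, the farthest that the span runs from its median; that margin is on the change of medium alone; the margin of this class is larger than half of its median shift (0.4 kcal/mol against 0.7 kcal/mol): in eight of ten counted steps the barrier shifts the same way, by -1.1 kcal/mol at one end and -0.3 kcal/mol at the other, so the class gives the direction and not the size. Worked through for this step, 24.6 kcal/mol less 0.7 kcal/mol equals 23.9 kcal/mol, while the conductor-like model of acetonitrile gives 24.1 kcal/mol, and that leaves 0.2 kcal/mol, inside the margin; with nothing taken off the gap would be 0.5 kcal/mol.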